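`c1ccc([C:3]2=[N:9][C@@H:4](c3ccco3)[CH2:5]2)cc1>>c1ccc([C:3](/[N:9]=[CH:4]/c2ccco2)=[CH2:5])cc1`

`FC(F)(F)O[C@H:4]1[CH2:5][C:3](c2ccccc2)=[N:9]1>>FC(F)(F)O/[CH:4]=[N:9]/[C:3](c1ccccc1)=[CH2:5]`

Each of the two reactions drawn here, read from left to right, is a four-electron ring opening of a 1-azetine.

What stays the same in both reactions is the ring and everything on it but one group. Each starting material is a four-membered ring of C3, N9, C4 and C5, with a double bond between C3 and N9. C3 carries a phenyl ring, C5 is a methylene carbon with two hydrogens, and C4 carries one hydrogen and the group that changes. C5-C4, the ring bond between the methylene carbon and the substituted carbon, breaks, and the ring opens. C5-C3 rises to a double bond, N9-C4 rises to a double bond, and C3-N9 drops to a single bond.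

The one difference is the group on C4. In the 2-furyl member it is a furan ring, five-membered with one oxygen, joined to C4 through the ring carbon next to that oxygen. In the trifluoromethoxy member it is an oxygen joined to C4, and that oxygen carries a carbon with three fluorines. Either way the group sits directly on C4, one end of the breaking bond. Each product is an open chain, with C5 as a methylene end, C3 still bearing the phenyl ring, N9 as the middle link, and C4 at the other end with its hydrogen and the changed group.

Both media are asked on one set of geometries, optimised in the gas phase; either member's barrier starts from the reactant at its lowest located minimum; every barrier below is an electronic energy at B3LYP-D3(BJ)/def2-SVP; which barrier is the lower is said only for gaps over 1.0 kcal/mol.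

The 2-furyl member's barrier stands at 25.9 kcal/mol and the trifluoromethoxy member's at 27.1 kcal/mol in the gas phase; the gap is 1.2 kcal/mol, and the lower barrier is the 2-furyl member's.

The barriers in a conductor-like polarizable continuum model of toluene are 26.0 kcal/mol for the 2-furyl member and 27.9 kcal/mol for the trifluoromethoxy member; the 2-furyl member's is the lower by 1.9 kcal/mol.

The 2-furyl member's barrier moves by +0.1 kcal/mol from the gas phase to the conductor-like model of toluene, the trifluoromethoxy member's by +0.8 kcal/mol; with its sign, as the trifluoromethoxy member's barrier less the 2-furyl member's, the gap reads +1.2 kcal/mol and then +1.9 kcal/mol: a move of 0.7 kcal/mol.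

Across 399 counted pairs of 336 reactions in this class, a barrier's move has a median size of 0.2 kcal/mol, a gap's move one of 0.2 kcal/mol, and eight of ten gaps move by no more than 0.5 kcal/mol; of the 266 pairs whose gap is called in the gas phase, the order is kept in the conductor-like model of toluene by 256, turned round by none and too close to call for 10; the count holds this pair too.

For a further pair of this class, the gap in the gas phase stands for the gap in the conductor-like model of toluene, give or take 0.5 kcal/mol in eight cases of ten; the barriers themselves move no further in this class: 0.2 kcal/mol in the median against 0.2 kcal/mol; the 0.5 kcal/mol comes from the spread of the gaps' moves and holds nothing of the error of the continuum model.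

With 0.7 kcal/mol, the move of this pair's gap lies beyond the 0.5 kcal/mol that eight of ten keep; and the order stands: the lower barrier is the 2-furyl member's in the gas phase and in the conductor-like model of toluene.

How often such an estimate holds was counted on some computed cases of the class; for further cases it may hold less often.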